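Which bonds have to be made and broken in this step: `C[C:7]1=[C:3](c2ccccc2)[C@@:8]2(F)[C:9](=O)[O:2][C@@H:4]1[CH:6]=[CH:5]2>>O=[C:9]=[O:2].C[c:7]1[cH:4][cH:6][cH:5][c:8](F)[c:3]1-c1ccccc1`?

C8-C9 and C4-O2 are the two bonds that have to break, and what is made is added bonding between atoms already joined. As drawn, from left to right, this step is a retro-Diels-Alder loss of carbon dioxide from the bicyclic adduct of a 2-pyrone and an alkyne.

The reactant, `C[C:7]1=[C:3](c2ccccc2)[C@:8]2(F)[CH:5]=[CH:6][C@H:4]1[O:2][C:9]2=O`, is a bicycle with C8 and C4 as its bridgeheads. Three bridges of two atoms each run between them: C3 and C7, C5 and C6, C9 and O2. Any two of these bridges close a six-membered ring with the bridgeheads. C9 carries a doubly bonded oxygen, and with O2 it forms the ester group of the third bridge. Fluorine sits on C8, the bridgehead that holds C9, and a hydrogen sits on C4, the bridgehead that holds O2. C3 bears the phenyl group, C7 bears a methyl group, and C3-C7 and C5-C6 are drawn as double bonds.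

The product side holds two molecules. With C8-C9 and C4-O2 gone, the ester bridge leaves as carbon dioxide, `O=[C:9]=[O:2]`, and O2-C9 rises to a double bond. The other molecule, `C[c:7]1[cH:4][cH:6][cH:5][c:8](F)[c:3]1-c1ccccc1`, has a benzene ring made of the six carbons C3, C7, C4, C6, C5 and C8, and its phenyl group on C3 makes it a pair of linked benzene rings. In that new ring, C8-C5, C8-C3, C6-C4 and C4-C7 gain double-bond character, while C3-C7 and C5-C6 become ring bonds of the same kind.

Everything here is at B3LYP-D3(BJ)/def2-SVP in the gas phase, the geometries and harmonic frequencies too; throughout this class one molecule becomes two; the two reaction energies told here are taken between the separate, relaxed molecules of the two sides, as the product side's energy less the reactant side's. The correction of this step is -2.0 kcal/mol: its reaction energy is -47.2 kcal/mol in electronic energy and -49.2 kcal/mol with zero-point energy. The correction is a change in zero-point energy, the energy that every vibration keeps even at absolute zero: one molecule ends as two, so some vibrations have turned into free motion, and the product side holds less zero-point energy. Over all 8,144 computed steps in which one molecule becomes two, whatever their class, none larger than 24 non-hydrogen atoms, the corrections centre on a median of -3.8 kcal/mol, with four in five between -5.0 kcal/mol and -2.4 kcal/mol; without a class to go by, the estimate is the electronic reaction energy less 3.8 kcal/mol, give or take 1.4 kcal/mol. For the 367 steps counted in this class alone the correction has a median of -2.1 kcal/mol and spans -2.4 kcal/mol to -1.6 kcal/mol in four cases of five; this step lies inside that range. For a further step of the class: take 2.1 kcal/mol off its electronic reaction energy to obtain the one with zero-point energy; margin 0.5 kcal/mol, that range's farthest reach from its median; such a margin covers the correction alone and says nothing of how accurate either reaction energy is. For this step the coarser estimate is -51.0 kcal/mol, the computed value -49.2 kcal/mol: 1.8 kcal/mol away, outside the coarser rule's margin of 1.4 kcal/mol. By the class's rule the estimate is -47.2 kcal/mol less 2.1 kcal/mol, or -49.3 kcal/mol: a gap of 0.1 kcal/mol to the computed -49.2 kcal/mol, inside that rule's margin of 0.5 kcal/mol; on this step the class's rule is the closer of the two.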